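Question: in the step `COc1cccc(-c2cc[n:3]cc2)c1.[CH2:6]1[O:7][O:9]1>>COc1cccc(-c2cc[n+:3]([O-:7])cc2)c1.[CH2:6]=[O:9]`, which bonds change, what stands at the reacting atoms, and how high is the barrier?

N3-O7 has to be made, and O7-O9 and O7-C6 have to be broken. The step drawn here, read from left to right, is an oxidation of a pyridine at nitrogen to its N-oxide by a dioxirane.

The pyridine `COc1cccc(-c2cc[n:3]cc2)c1` is a six-membered ring of one nitrogen, N3, and five carbons. N3 is bonded to two ring carbons, each of which bears a hydrogen; N3 itself carries neither a hydrogen nor a substituent, and it has no formal charge. The ring carbon opposite N3 bears a phenyl ring, and that phenyl ring has a methoxy group at the meta position relative to the link between the two rings. The dioxirane `[CH2:6]1[O:7][O:9]1` is a three-membered ring of C6, O7 and O9. C6 is a methylene carbon, bonded to two hydrogens and to both oxygens. O7 and O9 are bonded to each other as well, and this peroxide link is one of the two bonds that O7 has in the ring. Neither oxygen bears a hydrogen or a formal charge.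

New in the product `COc1cccc(-c2cc[n+:3]([O-:7])cc2)c1` is the single bond between N3 and O7: N3 now bears O7 as its third neighbour and a formal positive charge, and O7 bears a formal negative charge. The other product is formaldehyde, `[CH2:6]=[O:9]`, in which O9-C6 rises to a double bond.

Measured from the separated molecules, the two barriers share one level, B3LYP-D3(BJ)/def2-SVP, which also gave geometries and harmonic frequencies; each gas counts as ideal, 1 atm, 298.15 K; in this class two molecules meet at the saddle point. To the electronic barrier are added the changes in zero-point energy and thermal enthalpy and the entropy term, which is minus the temperature times the change in entropy. This step shows 9.3 kcal/mol as electronic barrier and 19.5 kcal/mol in free energy, hence a correction of +10.2 kcal/mol. +10.3 kcal/mol is the entropy term by itself: where two molecules moved and turned freely, one unit does so at the saddle point, and the rest has become vibration. In the 33 steps counted for this class the median correction is +11.9 kcal/mol, four in five from +9.9 kcal/mol to +12.5 kcal/mol; this step's correction lies inside that range. The rule to carry over: electronic barrier plus 11.9 kcal/mol gives the barrier in free energy, within 2.0 kcal/mol for at least four in five counted steps. On this step the rule predicts 21.2 kcal/mol, the calculation finds 19.5 kcal/mol, 1.7 kcal/mol away, inside the margin.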